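`C/[C:8](CC#N)=[S+:1]\[O-:5].c1coc([C:6]#[CH:4])n1`

Start with what can be read off the drawings before anything is assumed. Every member is a sulfine whose carbon C8 is doubly bonded to S1, and S1 carries O5, drawn with a positive charge on sulfur and a negative charge on oxygen. C8 bears a methyl group and one other group, and that other group is the one thing that varies. The partner is the same throughout: `[CH:4]#[C:6]c1ncco1`, a terminal alkyne whose end carbon is C4 and whose inner carbon C6 is joined to an oxazole ring, at the ring carbon that lies between the ring oxygen and the ring nitrogen. The group that changes stands directly on a reacting atom; the oxazole ring stands on C6.

What must happen to these atoms? C8-C4 forms and O5-C6 forms, and C8, S1, O5, C6 and C4 make up a ring of five atoms at the transition state. C8-S1 drops to a single bond, and C4-C6 drops to a double bond. For the cyanomethyl member the whole change is `C/[C:8](CC#N)=[S+:1]\[O-:5].c1coc([C:6]#[CH:4])n1>>C[C@:8]1(CC#N)[S:1][O:5][C:6](c2ncco2)=[CH:4]1`.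

Which groups are in play? The four sulfines are `C/[C:8](CC#N)=[S+:1]\[O-:5]` with a cyanomethyl group, `C/[C:8](=[S+:1]\[O-:5])C1CC1` with a cyclopropyl group, `CC/[C:8](C)=[S+:1]/[O-:5]` with an ethyl group and `COC/[C:8](C)=[S+:1]/[O-:5]` with a methoxymethyl group. All four groups reach C8 through a carbon atom. In the cyanomethyl, ethyl and methoxymethyl groups that carbon is a methylene; in the cyclopropyl group it is a member of a three-membered ring. Behind the methylene stands a cyano group in one member, a methyl group in another, and an oxygen bearing a methyl group in the third. The cyanomethyl and methoxymethyl groups carry a heteroatom, and the ethyl and cyclopropyl groups hold carbon and hydrogen alone.

What could be said from these drawings by themselves? The forecaster reasoned that the barrier would depend on how good a nucleophile C8 was. The forecaster assumed that alkyl groups would push electron density toward C8 and lower the barrier, and that groups pulling density away would do the opposite. It reasoned that the ethyl group would be a plain donor of moderate size and would give the lowest barrier. The forecaster judged that the cyclopropyl member would come second, because conjugation with the sulfine would stabilise the reactant and would be lost as C8 became saturated. The forecaster argued that the oxygen of the methoxymethyl chain would withdraw density inductively and that this member would sit third. The forecaster reasoned that the cyano group would drain density from C8 through the methylene, and that the cyanomethyl member would have the poorest nucleophile and the highest barrier of the four.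

How high are the barriers? Throughout, energies are given in electronic energy at ωB97M-V/def2-TZVP//B3LYP-D3(BJ)/def2-SVP in the gas phase, unless something else is named, and a barrier is counted from the separated molecules. The blind forecast that the barriers would rise in the order the ethyl member, the cyclopropyl member, the methoxymethyl member and the cyanomethyl member stays open: the calculation does not settle it: in rising order of the barrier in electronic energy above the separated molecules at ωB97M-V/def2-TZVP//B3LYP-D3(BJ)/def2-SVP in the gas phase: the cyclopropyl member, 22.9 kcal/mol, and the cyanomethyl member, 23.2 kcal/mol, and the ethyl member, 23.2 kcal/mol, and the methoxymethyl member, 23.7 kcal/mol, about the same. The calculation finds a range of 0.8 kcal/mol between the lowest and the highest value of the barrier in electronic energy above the separated molecules at ωB97M-V/def2-TZVP//B3LYP-D3(BJ)/def2-SVP in the gas phase in the series.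

What else differs from member to member? The safe way is to ask about one quantity at a time. Does the overall energy of the reaction move with the barrier? In rising order of the reaction energy in electronic energy between the separate, relaxed molecules of the two sides at ωB97M-V/def2-TZVP//B3LYP-D3(BJ)/def2-SVP in the gas phase: the cyanomethyl member, -52.9 kcal/mol, and the methoxymethyl member, -52.6 kcal/mol, about the same; the cyclopropyl member, -51.5 kcal/mol, and the ethyl member, -51.2 kcal/mol, about the same.

Those are energies of the two end points. What of the saddle point itself, and how far have the bonds come there? For that question, the bond orders are of Wiberg's kind, in the IAO basis, at B3LYP-D3(BJ)/def2-SVP. Along the path, the transition state is early in all four members.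

Does that position shift with the group on C8? The progress of the forming bonds can be asked for member by member. The two forming bonds have made 30% of their change in bond order on average at the transition state of the cyanomethyl member, and the two forming bonds have made 30% of their change in bond order on average at the transition state of the cyclopropyl member. The two forming bonds have made 30% of their change in bond order on average at the transition state of the ethyl member, and the two forming bonds have made 30% of their change in bond order on average at the transition state of the methoxymethyl member.

An average can still cover two bonds at different stages. Which of the two forming bonds has come further in each member? C8-C4 is further along than O5-C6 at the transition state of the cyanomethyl member, and C8-C4 is further along than O5-C6 at the transition state of the cyclopropyl member. At the transition state of the ethyl member, C8-C4 is further along than O5-C6, and at the transition state of the methoxymethyl member, O5-C6 is less advanced than C8-C4.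

What distances stand behind these statements? The optimised structures supply them. At the forming carbon-carbon bond, in rising order of the length of C8-C4 at the transition state: the ethyl member, 2.03 Å; the cyanomethyl member, 2.07 Å, and the methoxymethyl member, 2.07 Å, and the cyclopropyl member, 2.09 Å, about the same. At the forming carbon-oxygen bond, in rising order of the length of O5-C6 at the transition state: the cyclopropyl member, 2.34 Å; the methoxymethyl member, 2.46 Å, and the cyanomethyl member, 2.47 Å, about the same; the ethyl member, 2.55 Å.

A last quantity remains to ask for: how evenly do the two bonds change in each member? In rising order of the synchronicity at the transition state: the ethyl member, 0.54, and the cyanomethyl member, 0.58, and the methoxymethyl member, 0.59, about the same; the cyclopropyl member, 0.66.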